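One position varies in this case: the group on the methylene carbon that links a terminal alkyne to the rest of the molecule. Four groups are tried there: oxazol-2-yl, methoxycarbonyloxy, 3-furyl and methoxymethyl. The partner of each alkyne stays the same throughout, the silyl azide `C[Si](C)(C)N=[N+]=[N-]`. The oxazol-2-yl member can stand for the reaction as drawn: `C[Si](C)(C)[N:1]=[N+:8]=[N-:7].c1coc(C[C:4]#[CH:2])n1>>C[Si](C)(C)[n:1]1[n:8][n:7][cH:2][c:4]1Cc1ncco1`. The other three alkynes are `C#CCOC(=O)OC` for the methoxycarbonyloxy member, `C#CCc1ccoc1` for the 3-furyl member and `C#CCCOC` for the methoxymethyl member.

The reacting atoms carry the same labels in all four blocks of atoms. N1 is the azide nitrogen that bears silicon, N8 is the central nitrogen and N7 the terminal one. C4 is the internal alkyne carbon, attached to the methylene, and C2 is the terminal alkyne carbon, which bears hydrogen. Two bonds form, N1-C4 and N7-C2. The reacting atoms N1, N8, N7, C2 and C4 form a ring of five atoms at the transition state, and the drawn product is a triazole in which silicon stands on N1 and the methylene stands on the neighbouring C4.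

What differs lies outside that ring. In every member the varied group is separated from C4 by the methylene, and the structures allow two ways of grouping the members. By the kind of group, the oxazol-2-yl and 3-furyl members each carry a ring of five atoms joined to the methylene through a ring carbon, while the methoxycarbonyloxy and methoxymethyl members carry open chains. By the atom joined to the methylene, the methoxycarbonyloxy member stands alone, with an oxygen at that place; the other three have a carbon there. Counting along the bonds from C4 to the nearest oxygen gives two bonds in the methoxycarbonyloxy member, three in the methoxymethyl and oxazol-2-yl members, and four in the 3-furyl member. The oxazol-2-yl ring also holds a nitrogen, next to the ring carbon that bears the methylene.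

Three questions are open. How high is the barrier in each member? How far, and how evenly, have the two new bonds come at the transition state? And which other quantity changes from member to member along with the barrier?

Unless something else is named, an energy here is an electronic energy at ωB97M-V/def2-TZVP on geometries from B3LYP-D3(BJ)/def2-SVP in the gas phase and a barrier is counted from the separated molecules. One pair puts a ring-bearing member beside an open-chain member, each with a heteroatom close to the methylene: the barrier in electronic energy above the separated molecules at ωB97M-V/def2-TZVP//B3LYP-D3(BJ)/def2-SVP in the gas phase for the oxazol-2-yl member, 19.5 kcal/mol, and that for the methoxycarbonyloxy member, 18.7 kcal/mol, are about the same. The remaining pair does the same for the other two groups: the barrier in electronic energy above the separated molecules at ωB97M-V/def2-TZVP//B3LYP-D3(BJ)/def2-SVP in the gas phase for the methoxymethyl member, 23.2 kcal/mol, is higher than that for the 3-furyl member, 19.8 kcal/mol. Across the four members, the calculation arrives at a range of 4.5 kcal/mol between the lowest and the highest value of the barrier in electronic energy above the separated molecules at ωB97M-V/def2-TZVP//B3LYP-D3(BJ)/def2-SVP in the gas phase in the series.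

The bonds at the saddle point come next, and the bond orders are of Wiberg's kind, in the IAO basis, at B3LYP-D3(BJ)/def2-SVP. Which of the two new bonds has come further? N1-C4 stands at 23% of its change in bond order at the transition state of the oxazol-2-yl member, and N7-C2 stands at 26% of its change in bond order. In the terms of the calculation, at the transition state of the oxazol-2-yl member, N7-C2 and N1-C4 are about equally far along. Turning to the member with oxygen on the methylene, the two forming bonds have made 24% of their change in bond order on average at the transition state of the methoxycarbonyloxy member, and at the transition state of the methoxycarbonyloxy member, N7-C2 and N1-C4 are about equally far along. The two remaining groups can be read the same way: the two forming bonds have made 25% of their change in bond order on average at the transition state of the 3-furyl member, and the two forming bonds have made 25% of their change in bond order on average at the transition state of the methoxymethyl member. As for the place of the saddle point on the path, the transition state is early in all four members.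

How evenly do the two new bonds develop in each member? Among the open chains, the optimised structures carry a synchronicity of 0.96 at the transition state of the methoxycarbonyloxy member and a synchronicity of 0.93 at the transition state of the methoxymethyl member. Among the ring-bearing groups, the corresponding structures carry a synchronicity of 0.94 at the transition state of the oxazol-2-yl member and a synchronicity of 0.93 at the transition state of the 3-furyl member.

Now the energy between the two sides of the reaction. In rising order of the reaction energy in electronic energy between the separate, relaxed molecules of the two sides at ωB97M-V/def2-TZVP//B3LYP-D3(BJ)/def2-SVP in the gas phase: the methoxycarbonyloxy member, -70.4 kcal/mol, and the oxazol-2-yl member, -69.8 kcal/mol, about the same; the 3-furyl member, -68.5 kcal/mol, and the methoxymethyl member, -67.9 kcal/mol, about the same. Does the reaction energy go along with the barrier here? Among the four members, in every pair that differs in both, the lower barrier in electronic energy above the separated molecules at ωB97M-V/def2-TZVP//B3LYP-D3(BJ)/def2-SVP in the gas phase goes with the lower reaction energy between the separate, relaxed molecules of the two sides; in one further pair the barrier differs though the reaction energy does not.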